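Of the bonds to be made and broken in `C[BH-:4](C)[N+:2](c1ccccc1)=[CH2:1]>>C[B:4](C)[N:2](c1ccccc1)[CH3:1]`, H4-C1 is the one that forms and B4-H4 is the one that breaks. As drawn, from left to right, this step is a hydride shift from boron to carbon in the Lewis adduct of a borane and an imine. The step starts from the Lewis adduct of the borane and the imine, and the B-N bond stays; the saddle point and the path are computed here for that adduct alone, in the gas phase.

What is the reactant? B4 carries two methyl groups and H4, and it is bonded to N2, which gives it four neighbours and a formal negative charge. N2 carries the phenyl group, is bonded to B4 and is double-bonded to C1, and it bears a formal positive charge. The two formal charges therefore stand on neighbouring atoms. C1 is a methylene end with two hydrogens, and it bears no group other than N2.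

What is the product? It is a neutral molecule, with no formal charge on any atom. B4 has three neighbours: its two methyl groups and N2. N2 has the phenyl group, B4 and C1 as its neighbours.

What changes at C1? H4 passes from B4 to C1, and C1 then holds three hydrogens, as a methyl group on N2. C1-N2 drops to a single bond.

All barriers rest on electronic energies from B3LYP-D3(BJ)/def2-SVP; no structure was relaxed in a solvent model: each such model acts on the gas-phase geometries as they are; the zero of every barrier is the reactant at its lowest located minimum. This step's barrier is 25.3 kcal/mol in the gas phase and 26.3 kcal/mol in a conductor-like polarizable continuum model of toluene, a shift of +1.0 kcal/mol with the change of medium. Among the steps counted for the class, 108 in all, eight of ten shifts lie from +1.0 kcal/mol to +1.8 kcal/mol, around a median of +1.4 kcal/mol; this step, itself counted, lies at the lower edge of that span. With a further step of the class in view, its barrier in the gas phase plus 1.4 kcal/mol stands for the one in the conductor-like model of toluene; the margin on that is 0.4 kcal/mol (so far does the span reach from its median); the margin is as wide as the shift scatters in the class and says nothing of a model's accuracy. For the step at hand, 25.3 kcal/mol plus 1.4 kcal/mol gives 26.7 kcal/mol; computed in the conductor-like model of toluene, the barrier is 26.3 kcal/mol; the gap, 0.4 kcal/mol, lies inside the margin; with nothing added the gap would be 1.0 kcal/mol.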